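In `C[Si](C)(C)C[C:9]#[N+:10][CH-:2]/[CH:1]=[CH:4]\[CH3:7]>>C[Si](C)(C)C/[CH:9]=[N:10]/[CH:2]=[CH:1]\[CH:4]=[CH2:7]`, C9 carries a trimethylsilylmethyl group and bears no hydrogen, while C7 is the methyl carbon on C4, holding H7 and two further hydrogens. As drawn, from left to right, this step is a [1,6] shift of hydrogen from a methyl group, cis to the dipole on the far carbon of the vinyl group, to the nitrile carbon of a C-vinyl nitrile ylide, giving a 2-azatriene. In the reactant, C9 is triple-bonded to N10, which bears a formal positive charge. N10 is joined to C2, which bears one hydrogen and a formal negative charge. C2 is joined to C1, and C1 is double-bonded to C4, with C2 and C7 cis across C4-C1. The H7-C7 bond breaks and the H7-C9 bond forms in the same step. C7-C4 rises to a double bond, C4-C1 drops to a single bond, and C1-C2 rises to a double bond. The product carries no formal charges: C9 now bears the former H7 and a double bond to N10, and C7 is a methylene end. On geometries from B3LYP-D3(BJ)/def2-SVP throughout: electronic energies in the gas phase, with barriers from the reactant at its lowest located minimum. The barrier of this step: 14.6 kcal/mol at M06-2X/def2-TZVP; 13.7 kcal/mol at ωB97M-V/def2-TZVP; the move, -0.9 kcal/mol. The moves of 166 steps computed alike in its class have the median -1.0 kcal/mol; eight of ten of those steps lie between -1.5 kcal/mol and -0.7 kcal/mol: this step lies inside that span. For a next step computed alike, put the ωB97M-V/def2-TZVP barrier at the M06-2X/def2-TZVP barrier plus the class's median, allowance 0.5 kcal/mol: eight of ten or more of the steps counted came within the allowance. By themselves this step's two barriers differ by 0.9 kcal/mol; counting the median in, the sum is 13.6 kcal/mol, the distance 0.1 kcal/mol: within the allowance. This step is one of the 166 steps counted.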